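Start with the groups on the reacting atoms in this reaction: `C[n:7]1[n:3][c:2](-c2ccco2)[o:1][c:6]1=O>>C[N-:7][N+:3]#[C:2]c1ccco1.O=[C:6]=[O:1]`. As drawn, from left to right, this step is a loss of carbon dioxide from a 1,3,4-oxadiazol-2(3H)-one to a nitrile imine. What sits on N7? A methyl group, the one substituent this nitrogen has outside the ring. On C2 you find a furan ring, attached through the furan carbon next to the furan oxygen. C6 carries a carbonyl oxygen outside the ring and no other substituent. N3 and O1 bear nothing beyond their ring neighbours. The ring itself has five atoms: O1, C2, N3, N7 and C6. Walk round it and you meet O1 between C2 and C6, and N3 between C2 and N7. C6 is therefore bonded to three atoms: O1, N7 and the carbonyl oxygen.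

Which bonds have to go? Two bonds break: C2-O1 and N7-C6. Cutting these opens the ring in two places and gives two fragments. One holds C6, O1 and the carbonyl oxygen; the other holds C2, N3 and N7 with their substituents. What do you get from the fragment with C6? C6-O1, a single bond in the ring as drawn, is a double bond in carbon dioxide, where C6 bears O1 and the carbonyl oxygen. And from the fragment with C2? C2-N3, a double bond in the ring as drawn, is a triple bond in the open chain, with the furan ring on C2. N3 now bears a formal positive charge and N7 a formal negative charge, and N7 keeps its methyl group.

Counted from the reactant at its lowest located minimum: electronic energies, gas phase, geometries from B3LYP-D3(BJ)/def2-SVP throughout. This step's barrier is 57.8 kcal/mol at M06-2X/def2-TZVP and 58.4 kcal/mol at ωB97M-V/def2-TZVP: it moves by +0.6 kcal/mol. Eight of ten of the 83 steps of its class computed alike show a move between +0.5 kcal/mol and +1.4 kcal/mol, with a median of +0.8 kcal/mol: this step lies inside that span. What to allow for on a next step of this class computed alike: 0.6 kcal/mol around the barrier at M06-2X/def2-TZVP with the class's median added, as in eight of ten or more of these steps. For this step too the sum came within the allowance: 58.6 kcal/mol, 0.2 kcal/mol from its barrier at ωB97M-V/def2-TZVP; without the median added the miss is 0.6 kcal/mol; this step is itself among the 83 steps counted.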